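`C[SiH:6](C)[O:4]/[CH:3]=[CH:8]\[CH:9]=[N:5]\c1cc(F)cc(F)c1`

Study notes on one silyl step, starting from the drawing. O4 sits on C3 and carries Si6, which bears two methyl groups and a hydrogen. N5 is the imine nitrogen on C9, and its other neighbour is a phenyl ring with two fluorines. C8 links C3 to C9, so O4 and N5 stand at the two ends of one chain. The whole change: `C[SiH:6](C)[O:4]/[CH:3]=[CH:8]\[CH:9]=[N:5]\c1cc(F)cc(F)c1>>C[SiH:6](C)[N:5](c1cc(F)cc(F)c1)/[CH:9]=[CH:8]\[CH:3]=[O:4]`.

The step drawn here, read from left to right, is a 1,5-shift of a silyl group from oxygen to nitrogen.

Comparing the two sides, N5-Si6 forms and O4-Si6 breaks. C9-C8 rises to a double bond, C3-O4 rises to a double bond, N5-C9 drops to a single bond, and C8-C3 drops to a single bond.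

The forecaster reasoned that the chain could bring O4 and N5 within reach of one silicon. It pictured silicon bound to both atoms at once. Silicon should accept five neighbours readily, and the groups on it should add little cost. The forecaster reasoned that distorting the chain and loosening the silicon-oxygen bond would still cost energy.

For the overall balance, the forecaster reasoned that losing the stronger bond of silicon to oxygen would make the shift cost energy. Against that, the new carbonyl and the conjugation from N5 into it should pay some of this back. The fluorinated ring was thought to weaken that conjugation and the grip of nitrogen on silicon. The forecaster concluded that the lost silicon-oxygen bond would outweigh those gains, and that the step would cost energy on balance.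

Now for actual energies: energies are given in electronic energy at ωB97M-V/def2-TZVP//B3LYP-D3(BJ)/def2-SVP in the gas phase, unless something else is named, and a barrier is counted from the reactant at its lowest located minimum.

The calculation arrives at a 7.3 kcal/mol barrier in electronic energy above the reactant at its lowest located minimum at ωB97M-V/def2-TZVP//B3LYP-D3(BJ)/def2-SVP in the gas phase. On the height of the climb, the blind forecast of 21.0 kcal/mol for the barrier in electronic energy above the reactant at its lowest located minimum at ωB97M-V/def2-TZVP//B3LYP-D3(BJ)/def2-SVP in the gas phase was 13.7 kcal/mol too high.

Zero-point energy is the next term, and here the saddle point sits at a 7.6 kcal/mol barrier in electronic energy with zero-point energy above the reactant at its lowest located minimum at ωB97M-V/def2-TZVP//B3LYP-D3(BJ)/def2-SVP in the gas phase.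

The enthalpy of activation is the difference in enthalpy between saddle point and reactant: the electronic climb with zero-point energy and thermal energy counted in. Here that comes to a 6.9 kcal/mol barrier in enthalpy above the reactant at its lowest located minimum at ωB97M-V/def2-TZVP//B3LYP-D3(BJ)/def2-SVP in the gas phase. Going from electronic energy to enthalpy at B3LYP-D3(BJ)/def2-SVP in the gas phase moves the barrier, counted from the reactant at its lowest located minimum, by 0.4 kcal/mol, which counts as about the same.

Moving on to free energy, the calculation has an 8.8 kcal/mol barrier in free energy (harmonic, 1 atm) above the reactant at its lowest located minimum at ωB97M-V/def2-TZVP//B3LYP-D3(BJ)/def2-SVP in the gas phase. Going from electronic energy to free energy (harmonic, 1 atm) at B3LYP-D3(BJ)/def2-SVP in the gas phase raises the barrier, counted from the reactant at its lowest located minimum, by 1.5 kcal/mol. A change of standard state gives an 8.8 kcal/mol barrier in free energy (harmonic, 1 M) above the reactant at its lowest located minimum at ωB97M-V/def2-TZVP//B3LYP-D3(BJ)/def2-SVP in the gas phase. Handling the low modes apart gives an 8.6 kcal/mol barrier in free energy (low modes after Grimme, 1 atm) above the reactant at its lowest located minimum at ωB97M-V/def2-TZVP//B3LYP-D3(BJ)/def2-SVP in the gas phase. The final variant is an 8.6 kcal/mol barrier in free energy (low modes after Grimme, 1 M) above the reactant at its lowest located minimum at ωB97M-V/def2-TZVP//B3LYP-D3(BJ)/def2-SVP in the gas phase.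

Now to where the step leads. The path closes with a 2.8 kcal/mol reaction energy in electronic energy between the minima at the two ends of the path at ωB97M-V/def2-TZVP//B3LYP-D3(BJ)/def2-SVP in the gas phase. The calculation also has a 3.0 kcal/mol reaction energy in electronic energy between the minima at the two ends of the path at B3LYP-D3(BJ)/def2-SVP in the gas phase. Another count gives a 2.8 kcal/mol reaction energy in electronic energy between the separate, relaxed molecules of the two sides at ωB97M-V/def2-TZVP//B3LYP-D3(BJ)/def2-SVP in the gas phase. The blind forecast of 3.0 kcal/mol for the reaction energy in electronic energy between the separate, relaxed molecules of the two sides at ωB97M-V/def2-TZVP//B3LYP-D3(BJ)/def2-SVP in the gas phase was 0.2 kcal/mol too high, which counts as a hit.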